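`[BH3-:1][NH3+:6].C/[N:3]=[CH:5]/CCC#N`

In the amine borane, B1 and N6 are bonded to each other; B1 carries three hydrogens and a formal negative charge, and N6 carries three hydrogens and a formal positive charge. On the imine, N3 bears a methyl group, and C5 bears one hydrogen and a two-carbon chain that ends in the cyano group. The reaction as drawn is `[BH3-:1][NH3+:6].C/[N:3]=[CH:5]/CCC#N>>[BH2:1][NH2:6].C[NH:3][CH2:5]CCC#N`.

The step drawn here, read from left to right, is a transfer of two hydrogens from an amine borane to an imine.

One hydrogen of each kind is involved. H1 leaves boron for carbon: B1-H1 breaks and H1-C5 forms. H6 leaves nitrogen for nitrogen: H6-N6 breaks and H6-N3 forms. In the imine, C5-N3 drops to a single bond. The saddle point and the minima on both sides were optimised at B3LYP-D3(BJ)/def2-SVP, and every other level discussed here is a single point on those geometries. What follows concerns this one saddle point, and the discussion passes no judgement between the levels. How high does the saddle point lie above the separated molecules at each level? What reaction energy belongs to each? How far does each barrier stand from that of the geometry's own level?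

The level is B3LYP-D3(BJ)/def2-SVP in the gas phase, the energies are given in electronic energy and a barrier is counted from the separated molecules, unless something else is named. For the saddle point of this step, the calculation gives a 5.5 kcal/mol barrier above the separated molecules, in electronic energy at B3LYP-D3(BJ)/def2-SVP in the gas phase. The first single point yields an 11.7 kcal/mol barrier above the separated molecules, in electronic energy at B3LYP/def2-SVP//B3LYP-D3(BJ)/def2-SVP in the gas phase. Next in the series comes a 9.7 kcal/mol barrier above the separated molecules, in electronic energy at M06-2X/6-311+G(d,p)//B3LYP-D3(BJ)/def2-SVP in the gas phase. The third single point yields a 12.6 kcal/mol barrier above the separated molecules, in electronic energy at ωB97M-V/def2-TZVP//B3LYP-D3(BJ)/def2-SVP in the gas phase. The series closes with an 11.0 kcal/mol barrier above the separated molecules, in electronic energy at ωB97X-D/def2-TZVP//B3LYP-D3(BJ)/def2-SVP in the gas phase.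

Now the reaction energies, taken in the same order, for the passage from the amine borane and the imine to the two products. The series opens with a reaction energy of -27.7 kcal/mol between the separate, relaxed molecules of the two sides, in electronic energy at B3LYP-D3(BJ)/def2-SVP in the gas phase. Beside it stands a reaction energy of -27.4 kcal/mol between the separate, relaxed molecules of the two sides, in electronic energy at B3LYP/def2-SVP//B3LYP-D3(BJ)/def2-SVP in the gas phase. The next entry is a reaction energy of -30.2 kcal/mol between the separate, relaxed molecules of the two sides, in electronic energy at M06-2X/6-311+G(d,p)//B3LYP-D3(BJ)/def2-SVP in the gas phase. Then comes a reaction energy of -28.2 kcal/mol between the separate, relaxed molecules of the two sides, in electronic energy at ωB97M-V/def2-TZVP//B3LYP-D3(BJ)/def2-SVP in the gas phase. The last entry is a reaction energy of -29.4 kcal/mol between the separate, relaxed molecules of the two sides, in electronic energy at ωB97X-D/def2-TZVP//B3LYP-D3(BJ)/def2-SVP in the gas phase.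

What remains is the size and direction of each shift in the barrier, beginning with the dispersion term. At B3LYP-D3(BJ)/def2-SVP, in electronic energy, the D3(BJ) dispersion term lowers the barrier, counted from the separated molecules, by 6.2 kcal/mol. The three remaining levels keep their order from the series above. Set against B3LYP-D3(BJ)/def2-SVP, M06-2X/6-311+G(d,p)//B3LYP-D3(BJ)/def2-SVP raises the barrier, counted from the separated molecules, by 4.2 kcal/mol; both barriers are in electronic energy in the gas phase. The next comparison has the same form: set against B3LYP-D3(BJ)/def2-SVP, ωB97M-V/def2-TZVP//B3LYP-D3(BJ)/def2-SVP raises the barrier, counted from the separated molecules, by 7.1 kcal/mol; both barriers are in electronic energy in the gas phase. The series ends with the last of the single points: set against B3LYP-D3(BJ)/def2-SVP, ωB97X-D/def2-TZVP//B3LYP-D3(BJ)/def2-SVP raises the barrier, counted from the separated molecules, by 5.5 kcal/mol; both barriers are in electronic energy in the gas phase.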